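`C1C[N+:2]([O-:1])=[CH:9]C1.c1coc([C:3]#[CH:8])n1>>c1coc([C:3]2=[CH:8][C@H:9]3CCC[N:2]3[O:1]2)n1`

`C1C[N+:2]([O-:1])=[CH:9]C1.FC(F)[C:3]#[CH:8]>>FC(F)[C:3]1=[CH:8][C@@H:9]2CCC[N:2]2[O:1]1`

The two reactions drawn here belong to one class: read from left to right, each is a 1,3-dipolar cycloaddition of a nitrone to an alkyne.

The oxazol-2-yl member and the difluoromethyl member share one nitrone: a five-membered ring of N2, C9 and three methylene carbons, with O1 attached to N2. N2 carries the formal positive charge, O1 the formal negative charge, and C9-N2 is drawn as a double bond. Each alkyne is terminal: C8 bears a hydrogen and is triply bonded to C3. In both reactions two bonds form, C9-C8 and O1-C3, joining O1 and C9 of the nitrone to the two alkyne carbons. As drawn, no bond breaks: C9-N2 drops to a single bond, and C8-C3 is triple on the left and double on the right. The one group that is changed sits directly on C3, an atom that gains a bond. In the oxazol-2-yl member it is a five-membered ring containing one oxygen and one nitrogen, attached through the carbon between them; in the difluoromethyl member it is a single carbon bearing two fluorines and one hydrogen. Each product is a bicycle: a new five-membered ring of O1, N2, C9, C8 and C3, with C8-C3 double, shares C9-N2 with the nitrone's ring and keeps the group on C3.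

Both kinds of energy are asked on one set of geometries, optimised at B3LYP-D3(BJ)/def2-SVP, with the harmonic frequencies from there; which barrier is the lower is said only for gaps over 1.0 kcal/mol; the barriers are told at B3LYP-D3(BJ)/def2-SVP, in the gas phase, all of them; both members' barriers are counted from the separated molecules; to get the zero-point-corrected energy, the harmonic vibrations' zero-point energy is added to the electronic energy.

In electronic energy, the oxazol-2-yl member has a barrier of 6.2 kcal/mol and the difluoromethyl member one of 3.6 kcal/mol; the gap is 2.6 kcal/mol, and the lower barrier is the difluoromethyl member's.

In the zero-point-corrected energy the calculation gives 6.9 kcal/mol for the oxazol-2-yl member and 4.7 kcal/mol for the difluoromethyl member: the difluoromethyl member has the lower one, by 2.2 kcal/mol.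

The oxazol-2-yl member's barrier moves by +0.7 kcal/mol from electronic energy to the zero-point-corrected energy, the difluoromethyl member's by +1.1 kcal/mol; the gap, the difluoromethyl member's barrier less the oxazol-2-yl member's, goes from -2.6 kcal/mol to -2.2 kcal/mol: a move of 0.4 kcal/mol.

With 266 pairs of 274 reactions of this class counted, by size, the median move is 1.2 kcal/mol for a barrier and 0.1 kcal/mol for a gap, and eight gaps of ten move by 0.3 kcal/mol or less; of the 183 pairs whose gap is called in electronic energy, the order is kept in the zero-point-corrected energy by 178, turned round by none and too close to call for 5; this pair is among those counted.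

For a further pair of this class, the gap in electronic energy stands for the gap in the zero-point-corrected energy, give or take 0.3 kcal/mol in eight cases of ten; against a gap's 0.1 kcal/mol, a barrier's own median move is 1.2 kcal/mol: twice as much or more; the 0.3 kcal/mol comes from the spread of the gaps' moves and holds nothing of the error of the harmonic treatment.

This pair's own move of the gap, 0.4 kcal/mol, lies beyond the 0.3 kcal/mol of eight in ten; the order of the two holds, with the difluoromethyl member the lower in electronic energy as in the zero-point-corrected energy.

How often such an estimate holds was counted on some computed cases of the class; for further cases it may hold less often.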